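`C[N:4]=[N+:6]=[N-:3].CC(C)N(C)[C:5]#[N:7]`

Which of the bonds N4-C5, N3-N7, N4-N6, N6-N3 and C5-N7 have to be made, and which have to be broken, in `C[N:4]=[N+:6]=[N-:3].CC(C)N(C)[C:5]#[N:7]>>CC(C)N(C)[c:5]1[n:4](C)[n:6][n:3][n:7]1`? The step drawn here, read from left to right, is a 1,3-dipolar cycloaddition of an organic azide to a cyano group.

What are the two molecules on the left? One is the azide, a chain of the three nitrogens N4, N6 and N3 with a methyl group on N4. N6 bears the formal positive charge and N3 the formal negative charge. The other holds the cyano group, C5 triple-bonded to N7, with C5 attached to an amine nitrogen that bears a methyl group and an isopropyl group.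

What stands on the right? One molecule, a tetrazole: a ring of five atoms that runs C5, N4, N6, N3, N7 and back to C5, with four nitrogens and one carbon, drawn without formal charges.

Which bonds are new, and which are gone? N4-C5 forms and N3-N7 forms. N4-N6 and N6-N3 are drawn double on the left and C5-N7 is drawn triple; on the right the same atoms are joined by ring bonds, and no pair of bonded atoms comes apart.

What sits at the new bonds? N4-C5 joins the nitrogen bearing the methyl group to the carbon bearing the amine nitrogen. N3-N7 joins two nitrogens that carry no substituent.

A reaction energy is the difference between the separate, relaxed molecules of the two sides; the geometries come from B3LYP-D3(BJ)/def2-SVP and stay the same at both levels; all energies are electronic energies in the gas phase. This step's reaction energy is -32.3 kcal/mol at M06-2X/def2-TZVP and -35.7 kcal/mol at ωB97M-V/def2-TZVP, a shift of -3.4 kcal/mol. For this class (31 counted steps), the shift has its median at -3.2 kcal/mol; -4.2 kcal/mol to -2.4 kcal/mol holds eight of ten; not among those counted, this step lies inside that span. For a further step in this class, take 3.2 kcal/mol off its reaction energy at M06-2X/def2-TZVP to estimate the one at ωB97M-V/def2-TZVP, give or take 1.0 kcal/mol (how far that span reaches from its median); such a margin covers the move from one level to the other and says nothing of the error left at the second. Applied to this step, the rule turns -32.3 kcal/mol into -35.5 kcal/mol (less 3.2 kcal/mol), against -35.7 kcal/mol at ωB97M-V/def2-TZVP, 0.2 kcal/mol away, inside the margin; taken over unchanged, the value at M06-2X/def2-TZVP would lie 3.4 kcal/mol from the one at ωB97M-V/def2-TZVP.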